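Notes to self on `C1[O:2][C@H:7]2C[C@H:6]2[O:1]1>>C1[O+:2]=[C-:7]C[C-:6]=[O+:1]1.[H][H]`. In the reactant `C1[O:2][C@H:7]2C[C@H:6]2[O:1]1`, C7 and C6 are the two carbons shared by a three-membered ring and a five-membered ring. Each carries one hydrogen (H7 on C7, H6 on C6) and one ring oxygen (O2 on C7, O1 on C6). A methylene group links the two oxygens, and another methylene group is the third corner of the small ring.

What has to change, read off the drawing: C7-H7 breaks, C6-H6 breaks, C7-C6 breaks, and H7-H6 forms. The product `C1[O+:2]=[C-:7]C[C-:6]=[O+:1]1` is drawn as a six-membered ring in which C7 and C6 bear formal negative charges and O2 and O1 formal positive ones. In the drawing C7-O2 rises to a double bond, and O1-C6 rises to a double bond as well. The reacting atoms C7, H7, H6 and C6 make a ring of four atoms at the transition state.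

Before any numbers, the blind forecast. The forecaster reasoned that a product with two carbene centres would sit high in energy. It reasoned that the transition state should therefore come late, and that the barrier should stand somewhat above the product energy. The forecaster pictured the back reaction as dihydrogen adding to a carbene centre, so it expected H7-H6 to be only moderately stretched. The forecaster assumed an unsymmetrical geometry, and it expected H6 to have largely left C6. From those two distances the forecaster judged that C6-H6 would be further along than H7-H6.

The energies at B97-D3/def2-mSVP are electronic energies in the gas phase, each side as the set optimised it, the molecules of a side together as one complex: the energies and the saddle point come from the data set of Grambow, Pattanaik and Green, which checked that the motion of the imaginary mode fits the bonds that change and reports no path followed down from the saddle point. Ours, at B3LYP-D3(BJ)/def2-SVP on the set's geometries, are the bond orders (Wiberg, IAO basis), the IAO charges and any energy named at that level.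

Geometry of the four-atom ring: the optimised saddle point has lengths of 0.81 Å for H7-H6 and 1.84 Å for C7-H7 and 1.84 Å for C6-H6 and 2.39 Å for C7-C6 at the transition state. For reference, the same bonds elsewhere show a C6-H6 distance of 1.09 Å in the reactant and an H7-H6 distance of 0.76 Å in the products' complex. On the new bond, the blind forecast of 0.95 Å for H7-H6 at the transition state was 0.14 Å too long, which counts as a hit. For the breaking bond to hydrogen: the forecast of 1.60 Å for C6-H6 was 0.24 Å too short. Setting the two carbon-hydrogen bonds side by side, C7-H7 at the transition state, 1.84 Å, and C6-H6, 1.84 Å, are about the same. The forecaster's guess of an unsymmetrical geometry did not hold.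

How far has each bond come? C7-H7, C6-H6 and C7-C6 are about equally far along at the transition state. In shares, C6-H6 stands at 85% of its change in bond order at the transition state, and H7-H6 stands at 79% of its change in bond order. The blind forecast that C6-H6 would be further along than H7-H6 at the transition state has the numbers leaning in its favour: they put C6-H6 ahead, though not by enough on every measure for a firm call. The oxygens take part too: the bond orders show C7-O2 with a bond order of 1.34 at the transition state and O1-C6 with a bond order of 1.34. As for where the saddle point sits, the saddle point is late.

Now the energies. The calculation finds a 95.3 kcal/mol barrier above the reactant. As to its height, the blind forecast of 100.0 kcal/mol for the barrier was 4.7 kcal/mol too high. The two sides compare as a 94.5 kcal/mol reaction energy. That leaves a reverse barrier of 0.8 kcal/mol above the products' complex.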